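What happens to the bonds in `[H]/[N:5]=[CH:4]/C.C#[C:7][CH2:2][NH:9]CC>>CC[N:9]=[CH2:2].C#[C:7][CH:4](C)[NH2:5]`, and what barrier does this step have?

Two bonds have to be made, C4-C7 and N5-H9, and two have to be broken, C7-C2 and H9-N9. The steps of its class are taken from two public data sets and computed anew: those in which the same pattern of bonds between the same elements forms, breaks and changes in order.

Let us take the two molecules in turn. `[H]/[N:5]=[CH:4]/C` is ethanimine: C4 carries a methyl group and one hydrogen and is double-bonded to N5, and N5 carries one hydrogen of its own, which is a different atom from H9. `C#[C:7][CH2:2][NH:9]CC` is a secondary amine. Its nitrogen, N9, bears an ethyl group, the hydrogen H9 and the methylene carbon C2. C2 carries C7, the inner carbon of a terminal alkyne. The ethyl group, the methyl group and the carbon-carbon triple bond stay as drawn on both sides of the arrow.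

Two further bonds change their order. C2-N9 rises to a double bond, and C4-N5 drops to a single bond. At the saddle point the reacting atoms form a ring of six atoms. Going round it from C4, we meet C7, C2, N9, H9 and N5.

Now for what is new in the products. `[CH2:2]=[N:9]CC` is an imine in which C2 is a methylene end double-bonded to N9, and N9 now bears the ethyl group as its one other substituent. `C#[C:7][CH:4](C)[NH2:5]` is a primary amine: C4 now bears the ethynyl group, with C7 as its point of attachment, and N5 now bears two hydrogens, one of them the former H9.

Both barriers are electronic energies in the gas phase, counted from the separated molecules, on geometries from B3LYP-D3(BJ)/def2-SVP. The barrier of this step: 49.6 kcal/mol at B3LYP/def2-SVP; 42.7 kcal/mol at B3LYP-D3(BJ)/def2-SVP; the move, -6.9 kcal/mol. For that change the class's median is -7.2 kcal/mol over 88 steps computed alike; eight of ten lie between -8.4 kcal/mol and -5.7 kcal/mol; this step lies inside that span. Add the class's median to a barrier at B3LYP/def2-SVP: in eight of ten or more of these steps the sum lay within 1.5 kcal/mol of the barrier at B3LYP-D3(BJ)/def2-SVP; on a next step of the class allow for as much. For this step too the sum came within the allowance: 42.4 kcal/mol, 0.3 kcal/mol from its barrier at B3LYP-D3(BJ)/def2-SVP; with nothing added the two barriers lie 6.9 kcal/mol apart; this step is one of the 88 steps counted. B3LYP-D3(BJ)/def2-SVP puts this step's barrier too low: on the same geometries ωB97M-V/def2-TZVP gives 56.9 kcal/mol.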